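Start with the groups at the reacting atoms, as drawn: `C[C:9]#[N+:1][O-:8].C/[N:2]=[CH:5]/CC(F)(F)F>>C[C:9]1=[N:1][O:8][C@@H:5](CC(F)(F)F)[N:2]1C`. The step drawn here, read from left to right, is a 1,3-dipolar cycloaddition of a nitrile oxide to an imine. What sits at the reacting atoms? In the nitrile oxide `C[C:9]#[N+:1][O-:8]`, C9 carries a methyl group and a triple bond to N1; N1 bears the formal positive charge, and O8, bonded to N1, bears the formal negative charge. In the imine `C/[N:2]=[CH:5]/CC(F)(F)F`, N2 carries a methyl group and a double bond to C5, and C5 carries one hydrogen and a methylene group that ends in a trifluoromethyl group. Which bonds have to change? You pair the ends of the two molecules: C9 goes with N2, and O8 goes with C5. Two bonds form, C9-N2 and O8-C5. C9-N1, drawn triple in the nitrile oxide, is drawn double in the product, and N2-C5 drops to a single bond. What is new in the product? It has a five-membered ring and carries no formal charges. C9 now bears N2, and C5 now bears O8 and has become a stereocentre, drawn with one configuration.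

Measured from the separated molecules, the two barriers share one level, B3LYP-D3(BJ)/def2-SVP, which also gave geometries and harmonic frequencies; each gas counts as ideal, 1 atm, 298.15 K; in this class two molecules meet at the saddle point. Zero-point energy, thermal enthalpy and entropy all change on the way up; the first two changes, and minus the temperature times the third, make the electronic barrier a free energy of activation. A correction of +11.0 kcal/mol leads from this step's barrier of 7.4 kcal/mol in electronic energy to 18.4 kcal/mol in free energy. +10.6 kcal/mol is the entropy term by itself: where two molecules moved and turned freely, one unit does so at the saddle point, and the rest has become vibration. Over 72 counted steps of the class: a median correction of +13.2 kcal/mol, +11.8 kcal/mol to +14.5 kcal/mol for four in five; this step's correction lies under that range. Adding 13.2 kcal/mol to the electronic barrier of each of these steps gave the one in free energy to within 1.4 kcal/mol in at least four cases in five: the margin to keep. Checked on this step itself: 20.6 kcal/mol from the rule, 18.4 kcal/mol from the calculation, a distance of 2.2 kcal/mol, outside the margin.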